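The step as drawn: `[Au+:5]<-1(<-[C:1](C)#[C:4]1c1cc(S(=O)(N(Cc2cccs2)CCC#N)=O)ccc1[NH2:2])<-[C:3]1N(c2c(cccc2C)C)C=CN1c1c(C)cccc1C>>[Au:5]([C:4]1=[C:1](C)[NH2+:2]c2ccc(S(=O)(=O)N(Cc3sccc3)CCC#N)cc12)<-[C:3]1N(c2c(C)cccc2C)C=CN1c1c(C)cccc1C`. Arrows mark ligand atoms that lend electrons to the metal, and arrows from neighbouring carbons stand together for one side-on hold. Behind energies and coordinates stands OrbMol v2 (a neural network potential). Start at the nitrile: a cyanoethyl chain leads to the sulfonamide nitrogen, which also carries a thienylmethyl group. From there the sulfonyl group leads onto a benzene ring with the amine N2 on it, and the ring carbon next to the one holding N2 carries the alkyne carbon C4. C4 is triple-bonded to C1, C1 carries a methyl, and Au5 sits on that triple bond and also carries C3. The ligands on Au5 at the start include a dixylyl imidazolylidene carbene. The complex is a cation with one charge, computed without a counterion. As drawn, C1-N2 forms while Au5-C1 breaks. The step is the closure of a five-membered ring by a neighbouring heteroatom on a gold-bound alkyne. The new ring shares an edge with the benzene ring, and C4 stays on gold.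

The forecaster had the structures, the type of step, the method and a remark on the start, but no number. The forecaster pictured gold holding the alkyne side-on while the amine N2 reached C1, the methyl-bearing carbon, in an endo closure, with gold slipping onto C4. It judged the carbene a strong donor that made gold a good sigma partner in the product but slightly dulled alkyne activation, and it gave the xylyl flanks little strain. It reasoned that the sulfonamide para to the amine withdrew electron density and made N2 a poor nucleophile, and that the tether forced an awkward approach, which pointed to a somewhat later saddle and a moderate barrier. It judged the methyl on C1 a slight hindrance, offset by its help with developing positive charge there. The product gained a carbon-nitrogen sigma bond and a firm gold-carbon sigma bond, yet without a base the charge stayed on an ammonium nitrogen attached to an electron-poor ring, costly in the gas phase, and the forecaster called the step only modestly downhill. At the saddle it pictured C1-N2 still well stretched and Au5-C1 already long as gold moved onto C4.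

Now the calculated path, starting with the bond that breaks. Au5-C1 is 2.23 Å in the first minimum, 2.73 Å at the saddle and 3.04 Å in the second minimum. For Au5-C1 at the saddle the guess came to 2.80 Å, 0.07 Å too long. Next, the bond that forms. C1-N2 runs from 2.26 Å at the saddle to 1.52 Å in the second minimum. On C1-N2 in the transition structure the forecaster offered 2.03 Å, which is 0.23 Å too short. Then watch gold settle onto the other alkyne carbon. Au5-C4 reads 2.08 Å at the transition state, against 2.23 Å in the first minimum and 2.04 Å in the second minimum. In the first minimum C4-C1 is 1.23 Å, at the transition state 1.26 Å, in the second minimum 1.33 Å. The angle Au5-C4-C1 reads 107° at the transition state, against 74° in the first minimum and 128° in the second minimum. At the saddle point the angle C3-Au5-C4 is 177°, in the second minimum 176°. OrbMol v2 imitates ωB97M-V/def2-TZVPD, and a small network trained at that level on like steps corrected the electronic energies. Now the energies. Numbers mean gas-phase electronic energy, measured from the first minimum. The ring formation has a 15.8 kcal/mol barrier and a barrier that comes to 18.0 kcal/mol for the way back. The barrier rests on a single starting conformer. The guess for the barrier, 15.0 kcal/mol, lay 0.8 kcal/mol too low. Counted from the start, the final form is 2.2 kcal/mol lower. For the end minus the start the guess stood at -7.0 kcal/mol, 4.8 kcal/mol too low. Zero-point energy is left out of the electronic energies. Just this step of the cycle was calculated.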